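How high is the barrier of this step, and what becomes of that number when the level of theory changes?

Let us begin with the ring of atoms in which the bonds change: in `CO/[CH:4]=[CH:2]/[CH:6]=[CH2:5].O=C1C=CC(=O)[CH:3]=[C:9]1F>>CO[C@H:4]1[CH:2]=[CH:6][CH2:5][C@@:9]2(F)C(=O)C=CC(=O)[C@@H:3]12` it consists, at the saddle point, of the six atoms C4, C2, C6, C5, C9 and C3. The step drawn here, read from left to right, is a Diels-Alder reaction.

Take the two partners one at a time. The diene `[CH2:5]=[CH:6]/[CH:2]=[CH:4]/OC` is a chain of four carbons, C4, C2, C6 and C5, with a methoxy group on C4 and a methylene end at C5. The dienophile `O=C1C=CC(=O)[C:9](F)=[CH:3]1` is a six-membered ring with two carbonyl groups, and the fluorine stands on C9, one end of its double bond C9-C3.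

Two bonds form, C5-C9 and C4-C3. In the product C5-C6 drops to a single bond, C2-C4 drops to a single bond and C9-C3 drops to a single bond, while C6-C2 rises to a double bond. A new six-membered ring now shares C9 and C3 with the old one. The saddle point in the calculation is endo: the rest of the dienophile's ring, the ring that holds C9 and C3, points towards the diene's two inner carbons, C6 and C2.

The saddle point and the minima on both sides were optimised at B3LYP-D3(BJ)/def2-SVP. Each other level here is a single point on those structures, with nothing reoptimised. That leaves three questions for you. How high is the barrier at the level of the geometry? What do the other levels give? And how large is each difference from the geometry's own level?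

For the energies, the level is B3LYP-D3(BJ)/def2-SVP in the gas phase and the energies are given in electronic energy, unless something else is named; a barrier is counted from the separated molecules. On that footing the step has a barrier of 4.8 kcal/mol above the separated molecules, in electronic energy at B3LYP-D3(BJ)/def2-SVP in the gas phase. The single point that changes the basis set alone comes to a barrier of 4.8 kcal/mol above the separated molecules, in electronic energy at B3LYP-D3(BJ)/6-31G(d)//B3LYP-D3(BJ)/def2-SVP in the gas phase. Next in line stands a barrier of 6.6 kcal/mol above the separated molecules, in electronic energy at PBE0-D3(BJ)/def2-TZVP//B3LYP-D3(BJ)/def2-SVP in the gas phase. The last level gives a barrier of 11.8 kcal/mol above the separated molecules, in electronic energy at ωB97M-V/def2-TZVP//B3LYP-D3(BJ)/def2-SVP in the gas phase.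

Now the other end of the path, the product against the two starting molecules. The level of the geometry gives a reaction energy of -38.7 kcal/mol between the separate, relaxed molecules of the two sides, in electronic energy at B3LYP-D3(BJ)/def2-SVP in the gas phase. With the basis set changed, the calculation has a reaction energy of -37.8 kcal/mol between the separate, relaxed molecules of the two sides, in electronic energy at B3LYP-D3(BJ)/6-31G(d)//B3LYP-D3(BJ)/def2-SVP in the gas phase. The next level yields a reaction energy of -39.4 kcal/mol between the separate, relaxed molecules of the two sides, in electronic energy at PBE0-D3(BJ)/def2-TZVP//B3LYP-D3(BJ)/def2-SVP in the gas phase. The final entry is a reaction energy of -41.7 kcal/mol between the separate, relaxed molecules of the two sides, in electronic energy at ωB97M-V/def2-TZVP//B3LYP-D3(BJ)/def2-SVP in the gas phase.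

Last comes your second question, taken for the barrier, level by level and in the same order. For the change of basis set, from B3LYP-D3(BJ)/def2-SVP to B3LYP-D3(BJ)/6-31G(d)//B3LYP-D3(BJ)/def2-SVP the barrier, counted from the separated molecules, moves by 0.0 kcal/mol, which counts as about the same; both barriers are in electronic energy in the gas phase. Turning to the next level, with B3LYP-D3(BJ)/def2-SVP as the reference, PBE0-D3(BJ)/def2-TZVP//B3LYP-D3(BJ)/def2-SVP gives a barrier, counted from the separated molecules, that is 1.8 kcal/mol higher, in electronic energy in the gas phase. And for the remaining level, with B3LYP-D3(BJ)/def2-SVP as the reference, ωB97M-V/def2-TZVP//B3LYP-D3(BJ)/def2-SVP gives a barrier, counted from the separated molecules, that is 7.0 kcal/mol higher, in electronic energy in the gas phase.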